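Notes to self on the decarboxylative transfer `C=[C:7](C)[C:4](=O)[OH:5].O[C:2](O)=[O:1]>>C=[C:7](C)[C:2](O)(O)[OH:1].O=[C:4]=[O:5]`. Start with what sits where. In `C=[C:7](C)[C:4](=O)[OH:5]` the carbon C7 carries a methyl group, a terminal methylene through a double bond, and the carboxyl carbon C4. C4 has a carbonyl oxygen and the hydroxyl oxygen O5, which bears H5. The partner `O[C:2](O)=[O:1]` has C2 at its centre, with two hydroxyl groups and the carbonyl oxygen O1. On the product side C7 is attached to C2, which now carries three hydroxyl groups, and C4 leaves with its two oxygens as `O=C=O`.

Bond bookkeeping from the drawings. C7-C2 forms and O1-H5 forms. C4-C7 breaks and O5-H5 breaks. C4-O5 rises to a double bond, and C2-O1 drops to a single bond. The reacting atoms C7, C4, O5, H5, O1 and C2 make a ring of six atoms at the transition state.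

What would one say from the structures alone? The forecaster reasoned that cutting an alkenyl carbon off a carboxyl carbon should be costly, since the departing alkenyl fragment was thought to be a poor leaving group. It reasoned that the acceptor carbon is already loaded with oxygen and that the product should lie above the starting acids, so a very tall barrier was expected. The forecaster thought the light proton would leave O5 ahead of its arrival on O1. The forecaster pictured the heavy-atom changes coming afterwards, so that the path would run in two stages through one saddle. The forecaster concluded that the transition state would be late.

Conventions before any number: energies are given in electronic energy at B3LYP-D3(BJ)/def2-SVP in the gas phase, unless something else is named, and a barrier is counted from the complex of the two partners. Also, by bond order is meant the Wiberg bond order in the IAO basis, by charge the IAO charge.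

Now walk the path from the reactant end. The place to stop is the top, and the thing to look at there is where H5 stands between its two oxygens and how the two bonds at C7 compare: at 43% of the stretch of the path in which the bonds change the electronic energy at B3LYP-D3(BJ)/def2-SVP in the gas phase is 54.6 kcal/mol above the complex of the two partners, with C7-C2 at 2.01 Å (bond order 0.43), O1-H5 at 1.05 Å (0.61), C4-C7 at 1.81 Å (0.55), O5-H5 at 1.44 Å (0.24). So the climb comes out as a barrier in electronic energy above the complex of the two partners at B3LYP-D3(BJ)/def2-SVP in the gas phase that comes to 54.6 kcal/mol. Single points on the same geometry give a barrier in electronic energy above the complex of the two partners at ωB97M-V/def2-TZVP//B3LYP-D3(BJ)/def2-SVP in the gas phase that comes to 61.4 kcal/mol. On the height, the blind forecast of 58.0 kcal/mol for the barrier in electronic energy above the complex of the two partners at B3LYP-D3(BJ)/def2-SVP in the gas phase was 3.4 kcal/mol too high.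

Where on the path is the saddle? The transition state lies at 43% of the stretch of the path in which the bonds change. Regarding its position, the blind forecast that the transition state would be late does not hold: judged by how far the bond changes have come, the transition state is central.

Next question: do the proton bonds and the carbon bonds go at once? For the cleavage at C7, along the path C4-C7 lags behind O5-H5. The same check from the receiving oxygen: along the path C4-C7 lags behind O1-H5. For the two bonds to H5 themselves, the blind forecast that O5-H5 would change before O1-H5 along the path stays open: the calculation does not settle it. The forecast that the path would run in two stages does not hold: along the path the bonds change in one stage.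

Last stop, on the product side of the saddle. Look at how far C4 has moved away from C7 and at what C7-C2 has become: at 76% of the stretch of the path in which the bonds change the electronic energy at B3LYP-D3(BJ)/def2-SVP in the gas phase is 35.5 kcal/mol above the complex of the two partners, with C7-C2 at 1.71 Å (bond order 0.81), O1-H5 at 0.96 Å (0.75), C4-C7 at 2.13 Å (0.17), O5-H5 at 1.64 Å (0.10).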